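The azide `COC(=O)[N:4]=[N+:9]=[N-:3]` carries an ester group on N4, with N9 in the middle of the chain and N3 as its free terminal nitrogen. The partner `[CH:5]#[C:6]CCOC` is a terminal alkyne: C5 bears the hydrogen, and C6 bears a two-carbon chain that ends in a methyl ether. The step as drawn is `COC(=O)[N:4]=[N+:9]=[N-:3].COCC[C:6]#[CH:5]>>COCC[c:6]1[n:3][n:9][n:4](C(=O)OC)[cH:5]1`. Two bonds form, N4-C5 and N3-C6, and a five-membered ring of N3, N9, N4, C5 and C6 closes. The ester group stays on N4, next to the hydrogen on C5, and the chain on C6 stands next to N3. As drawn, from left to right, this step is a 1,3-dipolar cycloaddition of an azide to an alkyne.

The forecaster judged the alkyne to be unactivated, with no conjugating group on it. It reasoned that the ester group would withdraw electron density from the azide. The forecaster expected this group to bring the barrier somewhat down. The forecaster also expected a strongly exothermic step from the formation of the new ring.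

How high the step climbs is the first question. The level is ωB97M-V/def2-TZVP//B3LYP-D3(BJ)/def2-SVP in the gas phase, the energies are given in electronic energy and a barrier is counted from the separated molecules, unless something else is named. The calculation gives a barrier of 23.7 kcal/mol above the separated molecules, in electronic energy at ωB97M-V/def2-TZVP//B3LYP-D3(BJ)/def2-SVP in the gas phase for the saddle point. On that height, the blind forecast of 23.0 kcal/mol for the barrier in electronic energy above the separated molecules at ωB97M-V/def2-TZVP//B3LYP-D3(BJ)/def2-SVP in the gas phase was 0.7 kcal/mol too low, which counts as a hit.

This number depends on the point from which it is counted. The other starting point is the minimum at the reactant end of the path, where the two partners lie together as a complex. From there the same saddle point carries a barrier of 27.3 kcal/mol above the complex of the two partners, in electronic energy at ωB97M-V/def2-TZVP//B3LYP-D3(BJ)/def2-SVP in the gas phase. The distance between these two zeros also appears at the level of the geometries. Counted from the complex of the two partners the barrier in electronic energy at B3LYP-D3(BJ)/def2-SVP in the gas phase is 7.7 kcal/mol higher than counted from the separated molecules. One caution: in a basis of this size each partner borrows the other's basis functions once the two are close, which lowers the complex and the transition state by a few kcal/mol against the separated molecules (basis-set superposition).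

The next matter is the level of theory. On the geometries optimised at B3LYP-D3(BJ)/def2-SVP, the saddle point's and those of the minima on both sides, the barrier in electronic energy above the separated molecules in the gas phase comes to 16.6 kcal/mol at B3LYP-D3(BJ)/def2-SVP, 23.7 kcal/mol at M06-2X/6-311+G(d,p), 16.9 kcal/mol at PBE0-D3(BJ)/def2-SVP, 21.1 kcal/mol at ωB97X-D/def2-SVP and 23.7 kcal/mol at ωB97M-V/def2-TZVP. Three shifts spell this out against the level of the geometries. Going from B3LYP-D3(BJ)/def2-SVP to M06-2X/6-311+G(d,p)//B3LYP-D3(BJ)/def2-SVP, in electronic energy in the gas phase, raises the barrier, counted from the separated molecules, by 7.1 kcal/mol. Likewise, going from B3LYP-D3(BJ)/def2-SVP to ωB97X-D/def2-SVP//B3LYP-D3(BJ)/def2-SVP, in electronic energy in the gas phase, raises the barrier, counted from the separated molecules, by 4.5 kcal/mol. In the third case, going from B3LYP-D3(BJ)/def2-SVP to PBE0-D3(BJ)/def2-SVP//B3LYP-D3(BJ)/def2-SVP, in electronic energy in the gas phase, moves the barrier, counted from the separated molecules, by 0.3 kcal/mol: the two values count as about the same.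

Four further shifts come last. With the first model, at B3LYP-D3(BJ)/def2-SVP, in electronic energy, a conductor-like polarizable continuum model of acetonitrile in place of the gas phase raises the barrier, counted from the separated molecules, by 1.9 kcal/mol, and at B3LYP-D3(BJ)/def2-SVP, in electronic energy, a conductor-like polarizable continuum model of toluene in place of the gas phase raises the barrier, counted from the separated molecules, by 1.1 kcal/mol. With the second model, at B3LYP-D3(BJ)/def2-SVP, in electronic energy, the SMD (solvation model based on density) continuum model of acetonitrile in place of the gas phase moves the barrier, counted from the separated molecules, by 0.7 kcal/mol: the two values count as about the same. For the other solvent, at B3LYP-D3(BJ)/def2-SVP, in electronic energy, the SMD (solvation model based on density) continuum model of toluene in place of the gas phase moves the barrier, counted from the separated molecules, by 0.3 kcal/mol: the two values count as about the same.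

Where the step leads is the final matter. The step has a reaction energy that comes to -68.1 kcal/mol between the separate, relaxed molecules of the two sides, in electronic energy at ωB97M-V/def2-TZVP//B3LYP-D3(BJ)/def2-SVP in the gas phase. The blind forecast of -55.0 kcal/mol for the reaction energy in electronic energy between the separate, relaxed molecules of the two sides at ωB97M-V/def2-TZVP//B3LYP-D3(BJ)/def2-SVP in the gas phase was 13.1 kcal/mol too high. The path has a reaction energy that comes to -61.2 kcal/mol between the minima at the two ends of the path, in electronic energy at ωB97M-V/def2-TZVP//B3LYP-D3(BJ)/def2-SVP in the gas phase. The same ends give a reaction energy that comes to -58.9 kcal/mol between the minima at the two ends of the path, in electronic energy at B3LYP-D3(BJ)/def2-SVP in the gas phase.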